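`N#Cc1ccc([C:1]#[N+:8][S-:6])cc1.C[C:9]#[C:3]Br`

Look at the ends of the reacting atoms: a para-cyanophenyl ring sits on C1 of the nitrile sulfide, and the alkyne carries a bromine on C3 and a methyl group on C9. The reaction as drawn is `N#Cc1ccc([C:1]#[N+:8][S-:6])cc1.C[C:9]#[C:3]Br>>C[c:9]1[s:6][n:8][c:1](-c2ccc(C#N)cc2)[c:3]1Br`. The step drawn here, read from left to right, is a 1,3-dipolar cycloaddition of a nitrile sulfide to an alkyne.

The nitrile sulfide `N#Cc1ccc([C:1]#[N+:8][S-:6])cc1` has a three-atom chain of C1, N8 and S6. A triple bond joins C1 to N8, N8 carries the formal plus charge, and S6 at the end of the chain carries the formal minus charge and has nothing else attached. The other partner, `C[C:9]#[C:3]Br`, is a small bromoalkyne in which a triple bond joins C3 and C9, and neither of these carbons bears a hydrogen. The two alkyne carbons bear different groups, and the drawing pairs each of them with one particular end of the chain. The product `C[c:9]1[s:6][n:8][c:1](-c2ccc(C#N)cc2)[c:3]1Br` is one neutral molecule, an isothiazole, with a five-membered ring made of S6, N8, C1, C3 and C9. Two bonds form. C1-C3 is a new bond, running from the aryl-bearing carbon of the nitrile sulfide to the bromine-bearing carbon of the alkyne. S6-C9 is a new bond, running from the end sulfur to the methyl-bearing carbon. Gone from the drawing are the triple bonds C1-N8 and C3-C9, which stand in the product as ring bonds, and the formal charges on N8 and S6.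

The class is one in which two molecules become one; each reaction energy is the difference between the separate, relaxed molecules of the two sides: what the product side has, less what the reactant side has; geometries, harmonic frequencies and energies are all computed at B3LYP-D3(BJ)/def2-SVP in the gas phase; free energies are for ideal gases at 298.15 K, each species at 1 atm. A correction of +16.0 kcal/mol leads from this step's reaction energy of -82.8 kcal/mol in electronic energy to -66.8 kcal/mol in free energy. +13.6 kcal/mol is the entropy term by itself: two freely moving molecules have become one, which trades translation and rotation for vibration; the remaining +2.4 kcal/mol of the correction comes from zero-point energy and thermal enthalpy. Over all 22,021 computed steps in which two molecules become one, whatever their class, none larger than 28 non-hydrogen atoms, around a median of +18.1 kcal/mol, four in five of the corrections lie from +16.1 kcal/mol to +19.7 kcal/mol; for a step whose class is not counted, that gives: electronic reaction energy plus 18.1 kcal/mol, margin 2.0 kcal/mol. That margin comes from the classes counted, most of them cycloadditions, and does not hold for every class: many steps that join two molecules add only about 15 kcal/mol. Counting this class alone, 396 steps give a median correction of +17.4 kcal/mol, four in five between +15.9 kcal/mol and +19.4 kcal/mol; the step told here stands inside that range. With the class known, add 17.4 kcal/mol to a further step's electronic reaction energy to get the one in free energy, with a margin of 2.0 kcal/mol, as far as that range reaches from the median; the margins told here describe the correction's spread, not the reaction energy's accuracy. Here the rule by the count of molecules yields -64.7 kcal/mol and the calculation -66.8 kcal/mol: a gap of 2.1 kcal/mol, outside that rule's margin of 2.0 kcal/mol. By the class's rule the estimate is -82.8 kcal/mol plus 17.4 kcal/mol, or -65.4 kcal/mol: a gap of 1.4 kcal/mol to the computed -66.8 kcal/mol, inside that rule's margin of 2.0 kcal/mol; here the class's rule comes nearer. This step's electronic reaction energy is better taken from ωB97M-V/def2-TZVP, which on the same geometries gives -91.2 kcal/mol.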